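The question is which bonds change in the step `C[NH:5]/[C:8](N)=[N:6]\[CH3:7]>>C[NH:5][CH3:7].N[C:8]#[N:6]`, and where its barrier stands among the steps classed with it. The reactant is a guanidine whose central carbon C8 bears an amino group, a single bond to N5 and a double bond to N6. N5 also bears a hydrogen and a methyl group, and N6 bears the methyl carbon C7 as its one substituent. The steps classed with this one are steps that start from one molecule, taken from a public data set and computed anew; they share one pattern of bonds with it: a carbon-nitrogen bond forms, two carbon-nitrogen bonds break and a carbon-nitrogen double bond becomes a triple bond. For the class it counts which bonds change and which of them share an atom, nothing else in the molecule; no member has more than 9 non-hydrogen atoms. Here C7-N5 forms, while C7-N6 and N5-C8 break. The methyl group C7 passes from N6 to N5, and the molecule comes apart into two. At the saddle point the reacting atoms C7, N5, C8 and N6 form a ring of four atoms. The products are dimethylamine, whose N5 now bears two methyl groups and a hydrogen, and cyanamide, whose C8 bears the amino group and a triple bond to N6, now a terminal nitrogen. The geometries come from B3LYP-D3(BJ)/def2-SVP; the barriers, electronic energies in the gas phase, count from the minimum at the reactant end of the path. From B3LYP-D3(BJ)/def2-SVP to ωB97M-V/def2-TZVP this step's barrier goes from 91.8 kcal/mol to 93.8 kcal/mol: by +2.0 kcal/mol. That move has a median of -2.5 kcal/mol in its class (36 steps computed alike) and runs from -4.3 kcal/mol to +1.8 kcal/mol in eight of ten: this step lies over the upper end of that span. A median move of -2.5 kcal/mol is less than the scatter around it: the allowance counts for more than the median; what carries over to a next step computed alike is the barrier at B3LYP-D3(BJ)/def2-SVP plus the class's median, with an allowance of 4.3 kcal/mol, as an estimate of the barrier at ωB97M-V/def2-TZVP: eight of ten or more of the counted steps lay inside. With nothing added this step's barriers at B3LYP-D3(BJ)/def2-SVP and at ωB97M-V/def2-TZVP lie 2.0 kcal/mol apart; the class's median added gives a sum of 89.3 kcal/mol, 4.5 kcal/mol away: outside the allowance; on this step the median added makes the miss larger, not smaller. This step is itself among the 36 steps counted.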